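Let me put the reaction on the board, and you read off the groups at its reacting atoms: `Fc1ccc([C:2]#[N+:3][N-:4][CH:8]=[CH2:6])cc1>>Fc1ccc([C:2]2=[N:3][N:4]=[CH:8][CH2:6]2)cc1`. What sits on C2? A para-fluorophenyl ring, and beside that ring C2 has its bond to N3. What sits on N4? A vinyl group, joined through C8, and the far end of that vinyl group is the methylene carbon C6. The step drawn here, read from left to right, is a 1,5-electrocyclisation of an N-vinyl nitrile imine.

Now take the left-hand molecule. Five atoms form an open chain on the aryl ring: C2, N3, N4, C8 and C6, each bonded to the next. C2 and N3 share a triple bond. N3 carries a formal positive charge and N4 a formal negative charge, and the molecule as a whole is neutral. C8 bears one hydrogen and is double-bonded to C6, which bears two.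

Which atoms have to meet? The two ends of the chain, C2 and C6. The new bond C2-C6 forms and closes the chain. What else changes as drawn? C8-C6 drops to a single bond, N4-C8 rises to a double bond, and C2-N3, a triple bond on the left, is drawn as a double bond on the right.

Count the ring on the right-hand side: five atoms, two of them adjacent nitrogens. Both formal charges are gone. C2 now bears the aryl ring and C6, C6 is a ring methylene bonded to C2 and C8, and C8 keeps its one hydrogen.

Gas phase, electronic energies, barriers from the reactant at its lowest located minimum; the geometries come from B3LYP-D3(BJ)/def2-SVP. This step's barrier reads 17.0 kcal/mol at B3LYP-D3(BJ)/def2-SVP and 15.7 kcal/mol at B3LYP-D3(BJ)/def2-TZVP, a move by -1.3 kcal/mol. For that change the class's median is -1.2 kcal/mol over 99 steps computed alike; eight of ten lie between -1.5 kcal/mol and -0.8 kcal/mol; this step lies inside that span. Add the class's median to a barrier at B3LYP-D3(BJ)/def2-SVP: in eight of ten or more of these steps the sum lay within 0.4 kcal/mol of the barrier at B3LYP-D3(BJ)/def2-TZVP; on a next step of the class allow for as much. On this step itself 17.0 kcal/mol with the median added gives 15.8 kcal/mol, 0.1 kcal/mol from the 15.7 kcal/mol at B3LYP-D3(BJ)/def2-TZVP: within that allowance; taken as it is, the barrier at B3LYP-D3(BJ)/def2-SVP misses that at B3LYP-D3(BJ)/def2-TZVP by 1.3 kcal/mol; this step is itself among the 99 steps counted.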